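Which end of this molecule joins which end of the alkene, and how high is the barrier each way?

Let us begin with what stands on the reacting atoms. In `Fc1ccc([C:3]#[N+:7][CH2-:6])cc1` the carbon C3 carries the fluorophenyl ring and is bonded to N7, and N7 is bonded to the methylene end C6, which bears the formal negative charge. In `C/[CH:1]=[CH:2]\C(F)(F)F` the double bond C1-C2 has a methyl group on C1 and a trifluoromethyl group on C2. The two ends of the first molecule, C3 and C6, can meet the two alkene carbons in two ways, and that is the fork.

Path 1 is drawn as `Fc1ccc([C:3]#[N+:7][CH2-:6])cc1.C/[CH:1]=[CH:2]\C(F)(F)F>>C[C@@H:1]1[C:3](c2ccc(F)cc2)=[N:7][CH2:6][C@@H:2]1C(F)(F)F`. On it C3-C1 forms and C6-C2 forms. Path 2 is drawn as `Fc1ccc([C:3]#[N+:7][CH2-:6])cc1.C/[CH:1]=[CH:2]\C(F)(F)F>>C[C@H:1]1[CH2:6][N:7]=[C:3](c2ccc(F)cc2)[C@H:2]1C(F)(F)F`. On it C3-C2 forms and C6-C1 forms. Either way two new bonds form and the product holds a five-membered ring. On both paths C1-C2 drops to a single bond and C3-N7 drops from a triple to a double bond. On path 1 the trifluoromethyl group ends up on the ring carbon beside the methylene end; on path 2 it ends up beside the carbon with the fluorophenyl ring.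

The forecaster reasoned that C3 would be the nucleophilic end and C6 the less nucleophilic one. The forecaster reasoned that the trifluoromethyl group would pull electron density out of the double bond and leave C1 as the electrophilic site. The pairing of C3 with C1 and C6 with C2 should then be the electronic match. The forecaster thought that the trifluoromethyl group would also be better placed beside the small methylene end than beside the aryl-bearing carbon. The forecaster expected that path 1 would have the lower barrier.

The level is ωB97M-V/def2-TZVP//B3LYP-D3(BJ)/def2-SVP in the gas phase, the energies are given in electronic energy and a barrier is counted from the separated molecules, unless something else is named. On the two barriers, the blind forecast that path 1 would have the lower barrier does not hold: the barrier in electronic energy above the separated molecules at ωB97M-V/def2-TZVP//B3LYP-D3(BJ)/def2-SVP in the gas phase on path 1, 2.7 kcal/mol, and that on path 2, 3.4 kcal/mol, are about the same.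

Now to how each path reaches its top. The charges are IAO charges and the bond orders are of Wiberg's kind, in the IAO basis, at B3LYP-D3(BJ)/def2-SVP. Take the two new bonds on path 1. C6-C2 at the transition state of path 1, 2.57 Å, is longer than C3-C1, 2.39 Å. Path 2 makes its own pair, C3-C2 and C6-C1. C6-C1 at the transition state of path 2, 2.39 Å, is shorter than C3-C2, 2.51 Å. The transition state is early in both paths.

The alkene carbons come next. Path 1 has C1 with a charge of -0.10 e at the transition state of path 1 and C2 with a charge of -0.26 e. Path 2 has C1 with a charge of -0.12 e at the transition state of path 2 and C2 with a charge of -0.24 e. Now the two ends of the first molecule. The two paths are about the same in the charge on C3 and the charge on C6, all at the transition state.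

Back to the barriers, then, and your question of the two ways. The barrier in electronic energy above the separated molecules at ωB97M-V/def2-TZVP//B3LYP-D3(BJ)/def2-SVP in the gas phase of path 2 and that of path 1 lie 0.7 kcal/mol apart, which counts as about the same. Path 1 and path 2 lie too close to name a winner.

Beyond the top of each path lie the two products. The reaction energy in electronic energy between the separate, relaxed molecules of the two sides at ωB97M-V/def2-TZVP//B3LYP-D3(BJ)/def2-SVP in the gas phase on path 2, -77.7 kcal/mol, is higher than that on path 1, -79.5 kcal/mol.

The level of the geometries gives its own pair of barriers. The barrier in electronic energy above the separated molecules at B3LYP-D3(BJ)/def2-SVP in the gas phase on path 1, -1.2 kcal/mol, and that on path 2, -1.4 kcal/mol, are about the same.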